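Note to self, the step in question: `CCOc1cccc[n:3]1.C1C[CH:8]([Cl:1])C1>>CCOc1cccc[n+:3]1[CH:8]1CCC1.[Cl-:1]`.

Seeing the structures, the forecaster pictured N3 attacking C8 from the back side. The step drawn here, read from left to right, is a Menshutkin-type alkylation of an azine at nitrogen by an alkyl halide. Partner A is `CCOc1cccc[n:3]1`, which bears N3, and partner B is `[Cl:1][CH:8]1CCC1`, which bears Cl1 and C8. Reading the drawing: the ethoxy group stands on the ring carbon next to N3, and C8 belongs to a four-membered ring and carries Cl1. Two bonds change: N3-C8 forms and C8-Cl1 breaks. N3 ends up with a formal positive charge, and Cl1 leaves as chloride.

The forecaster judged N3 only a moderate nucleophile. It reasoned that the ethoxy group would push electron density into the ring and, mistakenly, that the group would raise the basicity of the nitrogen somewhat; in solution an ethoxy group in that position lowers the basicity through its inductive pull. That same group should also get in the way of the attack on a secondary carbon. The forecaster thought C8 a reluctant electrophile as well. The four-membered ring should resist the flattening at C8 demanded by back-side attack, since widening the internal angle would cost energy. A secondary carbon should also react more slowly than a primary one. The forecaster judged chloride an acceptable leaving group, not an excellent one. With a weak nucleophile and a reluctant carbon, the forecaster expected a transition state shifted toward the products. It expected C8-Cl1 to be stretched and N3-C8 to be substantially formed. The forecaster concluded that the position would be late. The forecaster also expected a free-energy barrier clearly above that of a simple pyridine reacting with a primary halide.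

Now the calculation, geometry to begin with. The path opens with a C8-Cl1 distance of 1.84 Å at the reactant end of the path. The saddle point carries a single imaginary frequency of 361i cm-1. Its optimised structure has a C8-Cl1 distance of 2.52 Å at the transition state. The forecast of 2.45 Å for C8-Cl1 was 0.07 Å too short, which counts as a hit. On the side of the incoming nitrogen, the same structure shows an N3-C8 distance of 2.36 Å. The forecast of 2.05 Å for N3-C8 was 0.31 Å too short. Around the reacting carbon there is an angle N3-C8-Cl1 of 156° at the transition state. The path closes with an N3-C8 distance of 1.49 Å at the product end of the path.

How far has each bond come at the saddle point? Charges are IAO charges and bond orders are Wiberg bond orders in the IAO basis, at B3LYP-D3(BJ)/ma-def2-SVP (with p functions on hydrogen). On that scheme the structure has a bond order of 0.23 for N3-C8 at the transition state and a bond order of 0.36 for C8-Cl1. N3-C8 stands at 24% of its change in bond order, and C8-Cl1 stands at 62% of its change in bond order. The two forming and breaking bonds have made 43% of their change in bond order on average. The blind forecast that the transition state would be late does not hold: the transition state is central. Along the path N3-C8 lags behind C8-Cl1, and the path has a single stage. Between the partners, partner A has given up 0.19 e of charge at the transition state, and partner B has taken up 0.19 e of charge at the transition state.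

What does all this cost? Unless something else is named, an energy here is a free energy (low modes after Grimme, 1 atm) at ωB97M-V/def2-TZVP on geometries from B3LYP-D3(BJ)/ma-def2-SVP (with p functions on hydrogen) in a conductor-like polarizable continuum model of acetonitrile, and a barrier is counted from the separated molecules; the geometries were optimised in that medium too. Splitting the saddle point into its partners: the 1.1 kcal/mol of electronic energy to distort partner A, the 25.4 kcal/mol of electronic energy to distort partner B and the electronic interaction energy of -8.5 kcal/mol between them add up to the barrier of 18.0 kcal/mol in electronic energy above the separated molecules at B3LYP-D3(BJ)/ma-def2-SVP (with p functions on hydrogen) in a conductor-like polarizable continuum model of acetonitrile. For the step as a whole, the calculation has a reaction energy of 0.3 kcal/mol in free energy (low modes after Grimme, 1 atm) between the separate, relaxed molecules of the two sides at ωB97M-V/def2-TZVP//B3LYP-D3(BJ)/ma-def2-SVP (with p functions on hydrogen) in a conductor-like polarizable continuum model of acetonitrile. The climb to the saddle point comes out as a 38.3 kcal/mol barrier in free energy (low modes after Grimme, 1 atm) above the separated molecules at ωB97M-V/def2-TZVP//B3LYP-D3(BJ)/ma-def2-SVP (with p functions on hydrogen) in a conductor-like polarizable continuum model of acetonitrile. The blind forecast of 34.0 kcal/mol for the barrier in free energy (low modes after Grimme, 1 atm) above the separated molecules at ωB97M-V/def2-TZVP//B3LYP-D3(BJ)/ma-def2-SVP (with p functions on hydrogen) in a conductor-like polarizable continuum model of acetonitrile was 4.3 kcal/mol too low.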